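I start with the drawing. `[NH2:10][c:1]1[c:9]([c:8]([S:4]C)nn1-c1c(cc(C(F)(F)F)cc1Cl)Cl)-[c:5]1[cH:2]ccc[c:6]1[O:7]C`

I begin at the methyl on S4 and step to C8 of a five-membered ring. I pass the adjacent ring nitrogens. The one bonded to C1 holds a phenyl ring with chlorines and a trifluoromethyl group. I go on through C1 and reach C9. There a six-membered aromatic ring joins through C5. C5-C9 is my moving part. What happens here is a biaryl-type turn through the plane. Next to the axis, C6 bears a methoxy group, C2 bears a hydrogen, C8 bears a sulfur substituent and C1 bears an amino group.

The forecaster, with only the drawing and the motion, saw the passage through the plane pressing O7 against N10 and H2 against the large sulfur at once, as in a heavily substituted biaryl. It judged this clash softer than in a comparable six-membered system, because the exterior angles of a five-membered ring splay substituents away from the bond. It expected further relief from the amino group turning H10 toward O7, from the methyl on S4 swinging out of the plane, and from the bonds bending outward. It kept the methoxy methyl pointing away from the bond, in the plane of its ring. The remaining cost, it reasoned, lay in the contact between sulfur and hydrogen, the compression between oxygen and nitrogen, and the loss of the stabilising contact of the twisted form, only partly repaid by conjugation. For the start it pictured rings well twisted but short of perpendicular, held there by some conjugation and a weak hydrogen contact from the amino group to the oxygen.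

Both energies and geometries were taken from OrbMol v2, which is a neural network potential. I read the path now. At the top C6 faces C1 and C2 faces C8. The twist about C5-C9 reads 0° at the top, against about 45° at the outset and about 45° at the finish. For the twist at the start the guess was 62°, about 17° too wide.

Now the contacts. At the top, where C6 meets C1, O7···H10 is down to 1.78 Å. C1-N10 turns as well on the way. On the edge where C2 faces C8, the closest contact at the top is H2···S4 at 2.20 Å. I note the frame as well. At the top C5-C9 measures 1.49 Å; it is 1.47 Å at the outset and 1.47 Å at the finish. The angle C5-C9-C1 passes from 129° through 132° at the top to 129°. The torsion angle C6-C5-C9-C8 measures -179° at the top.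

Now the cost. Gas-phase electronic energy is meant, counted from the starting form. The path crosses a saddle point 9.0 kcal/mol above the start. A single initial conformer stands behind the barrier. The forecast of 10.0 kcal/mol for the barrier lay 1.0 kcal/mol too high. The potential was trained to match ωB97M-V/def2-TZVPD. The end lies at 0.1 kcal/mol against the start, which counts as level. The passage with C6 facing C8 was not computed.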